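`C=C(C)[C:2](C[CH2:4][OH:7])=[O:1]`

Both reactants carry a ketone and a primary alcohol, with one methylene group between the carbonyl carbon C2 and the hydroxyl-bearing carbon C4. Take the isopropenyl member, `C=C(C)[C:2](C[CH2:4][OH:7])=[O:1]>>C=C(C)[CH:2](C[CH:4]=[O:7])[OH:1]`, beside the methyl member, `C[C:2](C[CH2:4][OH:7])=[O:1]>>C[CH:2](C[CH:4]=[O:7])[OH:1]`. In each, H4 sits on C4 in the reactant and on C2 in the product, while H7 sits on O7 in the reactant and on O1 in the product. Four bonds are involved: C2-H4 forms, O1-H7 forms, C4-H4 breaks and O7-H7 breaks. The reacting atoms form a ring of six atoms at the saddle point. The one group that differs stands directly on C2, an atom that gains a bond.

The forecaster reasoned that the alkene of the isopropenyl group is conjugated with the ketone and stabilises that reactant. It reasoned that this conjugation would fade as C2 takes up H4 and would be gone in the product. The methyl group, in the forecaster's view, has no such stabilisation to give up. The forecaster expected the methyl member to react over the lower barrier.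

A word on the energies: barriers are counted from the reactant as the data set optimised it on its own; unless something else is named they are given in electronic energy, in the gas phase, at B3LYP-D3/TZVP. The energies are the RGD1 data set's own, at B3LYP-D3/TZVP; the set assigned each saddle point to its reaction with a trained classifier and reports no path followed from any of them at a DFT level; bond orders and charges are ours, at B3LYP-D3(BJ)/def2-SVP on the data set's geometries. On the two barriers: the blind forecast that the methyl member would have the lower barrier does not hold: the barrier in electronic energy at B3LYP-D3/TZVP in the gas phase (above the reactant as the data set optimised it on its own) for the methyl member, 60.0 kcal/mol, and that for the isopropenyl member, 59.4 kcal/mol, are about the same. Set side by side, the barrier in electronic energy at B3LYP-D3/TZVP in the gas phase (above the reactant as the data set optimised it on its own) of the isopropenyl member and that of the methyl member lie 0.6 kcal/mol apart, which counts as about the same.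

Now the saddle points, where by bond order is meant the Wiberg bond order in the IAO basis, at B3LYP-D3(BJ)/def2-SVP on the data set's geometries. The changed group stands on C2. The bond to ask about next is C2-H4. For the isopropenyl case, O1-H7 is further along than C2-H4 at the transition state of the isopropenyl member, and O7-H7 is further along than C4-H4 at the transition state of the isopropenyl member. For the two bonds to H7, at the transition state of the isopropenyl member, O7-H7 and O1-H7 are about equally far along.

The methyl case gets the same questions. O1-H7 is further along than C2-H4 at the transition state of the methyl member, and at the transition state of the methyl member, C4-H4 is less advanced than O7-H7. As to position, the transition state is central in both members.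

What remains is the energy of the product side. For the ketone with the alkene on C2 the calculation gives a reaction energy for the isopropenyl member of 8.6 kcal/mol in electronic energy at B3LYP-D3/TZVP in the gas phase (between the molecules of the two sides, each as the data set optimised it on its own). Its partner in the pair shows a reaction energy for the methyl member of 6.4 kcal/mol in electronic energy at B3LYP-D3/TZVP in the gas phase (between the molecules of the two sides, each as the data set optimised it on its own). Put next to each other, the reaction energy in electronic energy at B3LYP-D3/TZVP in the gas phase (between the molecules of the two sides, each as the data set optimised it on its own) for the isopropenyl member, 8.6 kcal/mol, is higher than that for the methyl member, 6.4 kcal/mol.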